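Two bonds have to be made and one broken in `C[C:7](C)=[O+:4][O-:9].COc1cccc([SH:1])c1>>COc1cccc([S:1][C:7](C)(C)[O:4][OH:9])c1`: C7-S1 forms, O9-H1 forms, and S1-H1 breaks. C7-O4, drawn double on the left, drops to a single bond.

The step drawn here, read from left to right, is an addition of the S-H bond of a single thiol molecule across a carbonyl oxide, computed in the gas phase.

On the left stands `C[C:7](C)=[O+:4][O-:9]`. Its C7 carries two methyl groups and is doubly bound to O4; O4 bears the positive charge and O9, at the end of the chain, the negative one. Beside it stands `COc1cccc([SH:1])c1`, a benzene ring with a methoxy group and, meta to that group, S1 with its hydrogen H1. The three atoms C7, O4 and O9 form a chain, and the thiol has to deliver S1 to one end of it and H1 to the other.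

On the right stands `COc1cccc([S:1][C:7](C)(C)[O:4][OH:9])c1`. C7 now has four single bonds: to its two methyl groups, to O4 and to S1. S1 has two carbon neighbours, the ring carbon and C7, and O9 has O4 and the former H1. Neither O4 nor O9 bears a formal charge in this structure. The ring and the methoxy group keep their bonds.

Now to the path. Here the level is B3LYP-D3(BJ)/def2-SVP in the gas phase, energies are told in electronic energy and a barrier is measured from the complex of the two partners, save where something else is named. By bond order is meant the Wiberg bond order in the IAO basis.

The atoms to follow along it are C7, S1, O9 and H1. At 2% of the stretch of the path in which the bonds change, the electronic energy at B3LYP-D3(BJ)/def2-SVP in the gas phase is 2.3 kcal/mol above the complex of the two partners, with C7-S1 at 2.93 Å (bond order 0.08), O9-H1 at 1.81 Å (0.11), S1-H1 at 1.39 Å (0.86).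

Where does the transition state lie? The transition state lies at 27% of the stretch of the path in which the bonds change.

Is that saddle point early or late? Early or late is judged here by the bond orders: on average the three forming and breaking bonds have come 23% of their way at the transition state (early under 40%, late over 60%), which makes it early; the place on the way, in per cent of the stretch, is a second measure.

How high is it? The climb comes out as a barrier that comes to 3.5 kcal/mol above the complex of the two partners, in electronic energy at B3LYP-D3(BJ)/def2-SVP in the gas phase. Beside it stands a barrier that comes to 5.8 kcal/mol above the complex of the two partners, in electronic energy at ωB97M-V/def2-TZVP//B3LYP-D3(BJ)/def2-SVP in the gas phase.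

Do O9-H1 and S1-H1 change together or one after the other? Along the path O9-H1 and S1-H1 change together.

How do these two stand at the saddle point? At the transition state, O9-H1 and S1-H1 are about equally far along.

Where on the path does each of them reach the midpoint of its change? O9-H1 reaches half of its change at 33% of the stretch of the path in which the bonds change, and S1-H1 reaches half of its change at 34% of that stretch.

And C7-S1? C7-S1 reaches half of its change at 42% of that stretch.

The next place to look is H1 with its two neighbours S1 and O9, and the pair C7 and S1. At 51% of the stretch of the path in which the bonds change, the electronic energy at B3LYP-D3(BJ)/def2-SVP in the gas phase is 6.7 kcal/mol below the complex of the two partners, with C7-S1 at 2.53 Å (bond order 0.53), O9-H1 at 1.02 Å (0.68), S1-H1 at 1.96 Å (0.22). At 51% of that stretch the path is not yet at its end: the energy there lies 20.0 kcal/mol above the minimum at the product end of the path. For the whole step the calculation finds a reaction energy that comes to -26.7 kcal/mol between the minima at the two ends of the path, in electronic energy at B3LYP-D3(BJ)/def2-SVP in the gas phase.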